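The reactant end of the path holds the two molecules on the left of `COC(=O)C[C:7]#[N+:1][S-:2].CO[C:4](C)=[CH2:6]>>COC(=O)C[C:7]1=[N:1][S:2][C@@:4](C)(OC)[CH2:6]1`. As drawn, from left to right, this step is a 1,3-dipolar cycloaddition of a nitrile sulfide to an alkene. In the nitrile sulfide, a methylene group joins C7 to the carbonyl carbon of a methyl ester group. C7 is triply bonded to N1, which carries a formal positive charge, and N1 is bonded to S2, which carries a formal negative charge. In the alkene, C4 bears a methyl group and a methoxy group and is doubly bonded to C6, a methylene end. The product as drawn holds a five-membered ring with one nitrogen, one sulfur and three carbons. Reading around that ring, C7 is doubly bonded to N1, N1 is bonded to S2, S2 is bonded to C4, C4 is bonded to C6, and C6 is bonded back to C7. Two bonds form: C7-C6 and S2-C4. C6-C4 drops to a single bond. C7-N1 is drawn as a triple bond on the left and as a double bond on the right. The methyl and methoxy groups stay on C4, and the side chain with the ester group stays on C7.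

Unless something else is named, an energy here is an electronic energy at B3LYP-D3(BJ)/def2-SVP in the gas phase, and a barrier is counted from the complex of the two partners. Throughout, by bond order is meant the Wiberg bond order in the IAO basis, by charge the IAO charge.

Where on the path does the transition state lie? The transition state lies at 20% of the stretch of the path in which the bonds change, and judged by how far the bond changes have come, the transition state is early. The pairs to look at there are C7 with C6 and S2 with C4: at 20% of the stretch of the path in which the bonds change the electronic energy at B3LYP-D3(BJ)/def2-SVP in the gas phase is 11.8 kcal/mol above the complex of the two partners, with C7-C6 at 2.17 Å (bond order 0.31), S2-C4 at 3.16 Å (0.14). How high is the barrier? The calculation gives an 11.8 kcal/mol barrier in electronic energy above the complex of the two partners at B3LYP-D3(BJ)/def2-SVP in the gas phase. Beside it stands a 15.3 kcal/mol barrier in electronic energy above the complex of the two partners at ωB97M-V/def2-TZVP//B3LYP-D3(BJ)/def2-SVP in the gas phase.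

Which of the two new bonds has come further at the transition state? At the transition state, S2-C4 is less advanced than C7-C6. In how many stages do the bonds change? Along the path the bonds change in one stage. Do the two new bonds change together or one after the other? Along the path C7-C6 changes before S2-C4. At what place on the path does each of them reach the middle of its change? C7-C6 reaches half of its change at 29% of the stretch of the path in which the bonds change, and S2-C4 reaches half of its change at 52% of that stretch.

Further along, the pair to look at is S2 with C4, read beside C7 with C6: at 74% of the stretch of the path in which the bonds change the electronic energy at B3LYP-D3(BJ)/def2-SVP in the gas phase is 18.7 kcal/mol below the complex of the two partners, with C7-C6 at 1.53 Å (bond order 0.96), S2-C4 at 2.48 Å (0.61). The point at 74% of that stretch is not the path's end: its energy stands 17.8 kcal/mol above the minimum at the product end of the path. The step carries a reaction energy of -36.5 kcal/mol in electronic energy between the minima at the two ends of the path at B3LYP-D3(BJ)/def2-SVP in the gas phase. On the same geometries the more reliable ωB97M-V/def2-TZVP gives this step a reaction energy of -45.4 kcal/mol.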